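`CO[C:4](C)=[C:9]=O.COC(C[CH:8]=[O:2])OC`

C4 carries a methoxy group and a methyl group, and a double bond joins it to C9, the carbonyl carbon of a ketene, `CO[C:4](C)=[C:9]=O`. C9 holds a doubly bonded oxygen and has no further substituent. The other molecule, `COC(C[CH:8]=[O:2])OC`, is an aldehyde: C8 carries one hydrogen and a doubly bonded oxygen, O2. Next to C8 stands a methylene group, and this methylene group links C8 to an acetal carbon, which bears two methoxy groups and one hydrogen. The reaction as drawn is `CO[C:4](C)=[C:9]=O.COC(C[CH:8]=[O:2])OC>>COC(C[C@@H:8]1[C@@:4](C)(OC)[C:9](=O)[O:2]1)OC`. In it C4-C8 forms between the end carbon of the ketene and the aldehyde carbon, C9-O2 forms between the ketene carbonyl carbon and the aldehyde oxygen, C4-C9 drops to a single bond, and C8-O2 drops to a single bond. Every atom of the two molecules ends up in one product, `COC(C[C@@H:8]1[C@@:4](C)(OC)[C:9](=O)[O:2]1)OC`. This product is a four-membered lactone, and its ring holds one oxygen and three carbons. The ring runs from O2 to C9, on to C4, on to C8 and back to O2. C9 is now the lactone carbonyl carbon and keeps the oxygen that it held in the ketene, outside the ring. C4 is a ring carbon bonded to C8 and C9, and it still carries its methoxy group and its methyl group. C8 is a ring carbon bonded to O2 and C4, and it still carries its hydrogen and the methylene group. The acetal carbon stands outside the ring, two bonds from C8, with both its methoxy groups in place. The product thus has three methoxy groups: one on C4 and two on the acetal carbon. Both C4 and C8 are stereocentres in the drawn product, and neither is one in the reactants.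

As drawn, this reaction is a [2+2] cycloaddition of a ketene with a carbonyl compound to a beta-lactone; a card of that class is counted over 43 such reactions that we have computed ourselves, each with a path that joins its two ends; all of them pair dichloroketene, or a ketene with a methyl group and a further group on its end carbon, with an aliphatic aldehyde; of this reaction the same holds, and the card was counted without it. At ωB97M-V/def2-TZVP//B3LYP-D3(BJ)/def2-SVP in the gas phase, all energies are electronic; a barrier counts from the separated molecules. From 14.8 kcal/mol to 26.1 kcal/mol run the middle eight tenths of the card's barriers; their median, 20.5 kcal/mol, is what the card estimates for this reaction. As an estimate for a member left out, the median of the others has a mean absolute error of 3.4 kcal/mol; for 37% of the members it lies within two kcal/mol. Calculated, this reaction's barrier is 19.8 kcal/mol. Against the card's middle eight tenths this barrier lies inside the span. At 0.7 kcal/mol too high, the estimate's miss is smaller than the card's mean error of 3.4 kcal/mol. At the saddle point, C4-C8: between 2.11 Å and 2.60 Å in eight of ten of the card's reactions, 2.39 Å in their median, which is the estimate, 2.36 Å in the calculation, 0.03 Å apart; C9-O2: between 1.58 Å and 2.08 Å in eight of ten of the card's reactions, 1.86 Å in their median, which is the estimate, 1.80 Å in the calculation, 0.06 Å apart. C4-C8 is the longer of the two forming bonds in the card's estimate and in the calculation alike. The saddle point is early, judged by how far the bond changes have come.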